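Question: for the cycloaddition `Cl/[CH:8]=[CH:4]/[CH:9]=[CH2:5].COC(=O)[C:1](CO)=[CH2:7]>>COC(=O)[C@:1]1(CO)[CH2:5][CH:9]=[CH:4][C@H:8](Cl)[CH2:7]1`, how far does the computed barrier differ from one level of theory to the next when the geometries are kept?

Answer. Begin with the groups as drawn. In the diene `Cl/[CH:8]=[CH:4]/[CH:9]=[CH2:5]` the chlorine sits on C8, one end of the four-carbon chain; the other end, C5, is an unsubstituted methylene carbon, and C4 and C9 in the middle each carry one hydrogen. In the alkene `COC(=O)[C:1](CO)=[CH2:7]` C1 bears both the methyl ester group and the hydroxymethyl group, while C7 is a plain methylene end. The product `COC(=O)[C@]1(CO)CC=C[C@H](Cl)C1` holds a six-membered carbon ring.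

Which bonds must change to get there? C5-C1 forms and C8-C7 forms, so the chlorine-bearing carbon joins the methylene end of the alkene and the free end of the diene joins the carbon with the two substituents. C5-C9, C4-C8 and C1-C7 each drop to a single bond, and C9-C4 rises to a double bond. At the saddle point the reacting atoms form a ring of six atoms, the approach is endo and the diene is s-cis. The saddle point and the minima on both sides were optimised at B3LYP-D3(BJ)/def2-SVP in the gas phase; every other level is a single point on those geometries.

How high is the barrier, and what does each other level do to it? The convention comes before any energy: what follows is electronic energy at B3LYP-D3(BJ)/def2-SVP in the gas phase wherever nothing else is named, with each barrier counted from the separated molecules.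

The shifts are taken by level name, starting with the levels that keep the same functional. With the dispersion term left out and the other basis set in place, set against B3LYP-D3(BJ)/def2-SVP, B3LYP/6-31G(d)//B3LYP-D3(BJ)/def2-SVP raises the barrier, counted from the separated molecules, by 12.4 kcal/mol, both in electronic energy in the gas phase. What is the share of the dispersion term at the geometry's own level? Here at B3LYP-D3(BJ)/def2-SVP, in electronic energy, the D3(BJ) dispersion term lowers the barrier, counted from the separated molecules, by 11.8 kcal/mol. With the dispersion term kept and the basis set exchanged, set against B3LYP-D3(BJ)/def2-SVP, B3LYP-D3(BJ)/6-31G(d)//B3LYP-D3(BJ)/def2-SVP moves the barrier, counted from the separated molecules, by 0.6 kcal/mol, which counts as about the same, both in electronic energy in the gas phase. Next, set against B3LYP-D3(BJ)/def2-SVP, M06-2X/def2-TZVP//B3LYP-D3(BJ)/def2-SVP raises the barrier, counted from the separated molecules, by 7.7 kcal/mol, both in electronic energy in the gas phase. Finally, set against B3LYP-D3(BJ)/def2-SVP, PBE0-D3(BJ)/def2-SVP//B3LYP-D3(BJ)/def2-SVP lowers the barrier, counted from the separated molecules, by 1.5 kcal/mol, both in electronic energy in the gas phase.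

Now the barriers themselves, in the same sequence. At the geometry's own level the calculation gives a barrier of 10.3 kcal/mol in electronic energy above the separated molecules at B3LYP-D3(BJ)/def2-SVP in the gas phase. The single points yield a barrier of 22.7 kcal/mol in electronic energy above the separated molecules at B3LYP/6-31G(d)//B3LYP-D3(BJ)/def2-SVP in the gas phase. Beside it stands a barrier of 22.1 kcal/mol in electronic energy above the separated molecules at B3LYP/def2-SVP//B3LYP-D3(BJ)/def2-SVP in the gas phase. Then comes a barrier of 10.9 kcal/mol in electronic energy above the separated molecules at B3LYP-D3(BJ)/6-31G(d)//B3LYP-D3(BJ)/def2-SVP in the gas phase. The next single point has a barrier of 18.0 kcal/mol in electronic energy above the separated molecules at M06-2X/def2-TZVP//B3LYP-D3(BJ)/def2-SVP in the gas phase. The remaining one has a barrier of 8.8 kcal/mol in electronic energy above the separated molecules at PBE0-D3(BJ)/def2-SVP//B3LYP-D3(BJ)/def2-SVP in the gas phase.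

What does the ring closure release? The computed answer at the geometry's own level is a -48.8 kcal/mol reaction energy in electronic energy between the separate, relaxed molecules of the two sides at B3LYP-D3(BJ)/def2-SVP in the gas phase. The first single point has a -35.2 kcal/mol reaction energy in electronic energy between the separate, relaxed molecules of the two sides at B3LYP/6-31G(d)//B3LYP-D3(BJ)/def2-SVP in the gas phase. After it comes a -36.8 kcal/mol reaction energy in electronic energy between the separate, relaxed molecules of the two sides at B3LYP/def2-SVP//B3LYP-D3(BJ)/def2-SVP in the gas phase. The third entry is a -47.2 kcal/mol reaction energy in electronic energy between the separate, relaxed molecules of the two sides at B3LYP-D3(BJ)/6-31G(d)//B3LYP-D3(BJ)/def2-SVP in the gas phase. Then there is a -44.9 kcal/mol reaction energy in electronic energy between the separate, relaxed molecules of the two sides at M06-2X/def2-TZVP//B3LYP-D3(BJ)/def2-SVP in the gas phase. The series closes with a -58.0 kcal/mol reaction energy in electronic energy between the separate, relaxed molecules of the two sides at PBE0-D3(BJ)/def2-SVP//B3LYP-D3(BJ)/def2-SVP in the gas phase.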